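`NC(=O)[CH2:2]/[CH:4]=[CH:7]\[CH:10]=[CH:8]/[CH:11]=[CH2:5]>>NC(=O)/[CH:2]=[CH:4]/[CH:7]=[CH:10]\[CH:8]=[CH:11]/[CH3:5]` and `O=[N+]([O-])c1ccc([CH2:2]/[CH:4]=[CH:7]\[CH:10]=[CH:8]/[CH:11]=[CH2:5])cc1>>O=[N+]([O-])c1ccc(/[CH:2]=[CH:4]/[CH:7]=[CH:10]\[CH:8]=[CH:11]/[CH3:5])cc1`. As drawn, from left to right, either reaction is a [1,7]-sigmatropic hydrogen shift.

Same in both reactions: a seven-carbon chain running C2, C4, C7, C10, C8, C11, C5, drawn with three double bonds, between C4 and C7, between C10 and C8, and between C11 and C5. C2 is a saturated methylene carbon carrying H2, and C5 is the methylene carbon at the other end of the chain. H2 travels from one end to the other: H2-C2 breaks and H2-C5 forms. Along the chain the bonds swap. C2-C4 rises to a double bond, and so do C7-C10 and C8-C11. C4-C7 drops to a single bond, and so do C10-C8 and C11-C5.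

The one changed group sits on C2, the atom that gives up H2. In the carbamoyl member it is the carbamoyl group, joined to C2 through its carbonyl carbon, with two hydrogens on its nitrogen. In the 4-nitrophenyl member it is a benzene ring joined to C2 through one ring carbon, with the nitro group on the ring carbon opposite.

Each product again has three double bonds on the chain. C5 is now a methyl carbon that holds the former H2, and C2 is a double-bond carbon with one hydrogen, still bearing its group. In the carbamoyl member's product the carbonyl carbon is attached to that double bond; in the 4-nitrophenyl member's product the ring is.

The numbers compared are barriers at B3LYP-D3(BJ)/def2-SVP in the gas phase; both kinds of energy rest on the geometries computed at B3LYP-D3(BJ)/def2-SVP, and the harmonic frequencies are computed there too; two barriers that lie 1.0 kcal/mol or less apart count as too close to call; both members' barriers are counted from the reactant at its lowest located minimum; a free energy here means 298.15 K and an ideal gas at 1 atm for every molecule. In electronic energy the calculation gives 18.9 kcal/mol for the carbamoyl member and 17.8 kcal/mol for the 4-nitrophenyl member; the 4-nitrophenyl member's is the lower by 1.1 kcal/mol. For the carbamoyl member the barrier in free energy is 18.1 kcal/mol, for the 4-nitrophenyl member it is 17.5 kcal/mol; the gap, 0.6 kcal/mol, is too close to call. From electronic energy to free energy the carbamoyl member's barrier moves by -0.8 kcal/mol and the 4-nitrophenyl member's by -0.3 kcal/mol; the gap, the 4-nitrophenyl member's barrier less the carbamoyl member's, goes from -1.1 kcal/mol to -0.6 kcal/mol: a move of 0.5 kcal/mol. Across 164 counted pairs of 66 reactions in this class, barriers move by 0.7 kcal/mol in the median, gaps by 0.3 kcal/mol, each taken without its sign; in eight of ten pairs the gap moves by 0.7 kcal/mol at most; 102 of the pairs have a gap that is called in electronic energy: in free energy the order is kept in 79 of these, turned round in none and too close to call in 23; this pair is among those counted. As for a further pair of this class, the gap in electronic energy carries over to free energy as it is, within 0.7 kcal/mol in eight cases of ten; the barriers themselves move at least twice as far: 0.7 kcal/mol in the median against 0.3 kcal/mol; how true the harmonic treatment is lies outside these numbers. The gap of this pair moves by 0.5 kcal/mol, which lies within the 0.7 kcal/mol that covers eight cases of ten; the order of the two is called in electronic energy and too close to call in free energy.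

How often such an estimate holds was counted on some computed cases of the class; for further cases it may hold less often.

With the geometries unchanged, a better level, ωB97M-V/def2-TZVP, gives electronic barriers of 25.7 kcal/mol for the carbamoyl member and 24.9 kcal/mol for the 4-nitrophenyl member.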